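The bonds that have to be made and broken are read from the labelled atoms of `CC(C)O[C:5](=[O:1])[CH:9]=[C:4]=[O:6].[CH2:7]=[O:8]>>CC(C)O[C:5]1=[CH:9][C:4](=[O:6])[O:8][CH2:7][O:1]1`. The step drawn here, read from left to right, is a [4+2] cycloaddition of an alpha-oxoketene with a carbonyl compound to a 1,3-dioxin-4-one. Two new bonds form, O1-C7 and C4-O8, and each joins a carbon to an oxygen. No bond is broken outright: every pair of atoms bonded on the left of the arrow remains bonded on the right. What the other bonds undergo is a change of order. O1-C5 drops to a single bond, C9-C4 drops to a single bond, and C7-O8 drops to a single bond, while C5-C9 rises to a double bond. C4-O6 is drawn as a double bond on both sides of the arrow.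

The ketene partner is an isopropyl ester. Its chain of four reacting atoms runs O1, C5, C9, C4. O1 is the carbonyl oxygen of the ester group and C5 is the ester carbon. C9 bears one hydrogen. C4 is the ketene carbon, and it holds O6 as a terminal oxygen. C5 also bears the isopropoxy group, attached through its oxygen, and this group keeps all its bonds across the arrow. The other partner is formaldehyde. Its two reacting atoms are C7, a methylene carbon with two hydrogens and no other substituent, and O8.

The two ends of the chain, O1 and C4, take up the formaldehyde unit: O1 bonds to C7 and C4 bonds to O8, so a ring closes. The ring of the product contains six atoms, four carbons and two oxygens, in the order C5, C9, C4, O8, C7, O1. In this ring C7 is a methylene group flanked by O1 and O8. C4 is a carbonyl carbon, with O6 outside the ring. C5 and C9 are the two carbons of the ring's double bond, with the isopropoxy group on C5 and the hydrogen on C9. No hydrogen moves, and the product holds every atom of the two reactants. How far have O1-C7 and C4-O8 come at the saddle point of this step?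

At B3LYP-D3(BJ)/def2-SVP in the gas phase: electronic energies, counted from the complex of the two partners; a bond's progress is the share made of its change in Wiberg bond order between the path's two ends. The step has a barrier of 5.3 kcal/mol and a reaction energy of -18.3 kcal/mol. The saddle point has O1-C7 at 2.13 Å (bond order 0.20) and C4-O8 at 2.04 Å (bond order 0.24). 22%: so far, on the mean, the two forming bonds have come at the saddle point; over 136 steps of the class, computed alike, the median is 24%, and the middle eight tenths run from 19% to 32%: this step lies inside that span. These steps split at their median reaction energy, -22.6 kcal/mol: the more downhill half has its saddle points at a median of 22%, the other half at 27%: in this class the bonds have come less far at the saddle points of the more downhill steps; this step is of the less downhill half. Three classes computed alike, in the order of their median reaction energies, each with that median and with the median of how far the bonds have come at its saddle points: a 1,3-dipolar cycloaddition of an azide to an alkyne, 154 steps: -66.5 kcal/mol, 22%; this step's class, 136 steps: -22.6 kcal/mol, 24%; an azide-tetrazole ring closure, 385 steps: +0.9 kcal/mol, 36%. Eight of ten or more of the steps of this step's class keep within 8 points of its median; allow for as much on a next step of the class; less far the more downhill that next step is. At the more reliable ωB97M-V/def2-TZVP the median reaction energy for the azide-tetrazole ring closure would be about -5 kcal/mol in place of +0.9 kcal/mol, so over half of the steps counted for it are downhill, not uphill.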